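When one group on the carbonyl carbon of an aldehyde is exchanged and nothing else, what becomes of the barrier, and what at the transition state differs with it?

A sceptic starts with what is drawn. The acetoxymethyl member is `CO[c:9]1o[cH:2][cH:7][cH:8]1.CC(=O)OC[CH:1]=[O:6]>>CO[C@@:9]12O[C@@H:2]([CH:7]=[CH:8]1)[O:6][C@H:1]2COC(C)=O`. Its two partners are `CO[c:9]1o[cH:2][cH:7][cH:8]1`, a five-membered ring with a methoxy group on C9, and the aldehyde `CC(=O)OC[CH:1]=[O:6]`. In the 2-chlorophenyl member the ring partner stays and the aldehyde is `Clc1ccccc1[CH:1]=[O:6]`. Reading the labels: C9-C1 forms, C2-O6 forms, C1-O6 drops to a single bond and C8-C7 rises to a double bond. The exchanged group sits on C1, an atom of the new bond C9-C1. O6 is one bond away from C1 and belongs to the new bond C2-O6.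

What has to be known is plain. How high is each barrier? How far has each new bond come at each transition state? Where does each step end?

The heights need a convention: what follows is electronic energy at ωB97M-V/def2-TZVP on geometries from B3LYP-D3(BJ)/def2-SVP in the gas phase, with each barrier counted from the separated molecules, wherever nothing else is named. In the calculation, from the 2-chlorophenyl member to the acetoxymethyl member the barrier in electronic energy above the separated molecules at ωB97M-V/def2-TZVP//B3LYP-D3(BJ)/def2-SVP in the gas phase goes down by 1.9 kcal/mol, from 23.2 kcal/mol to 21.3 kcal/mol. A barrier alone describes the height of a saddle point, and the structures there are the next thing to inspect.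

Bond orders are Wiberg bond orders in the IAO basis and charges are IAO charges, at B3LYP-D3(BJ)/def2-SVP. At the transition state of the acetoxymethyl member the reacting atoms form a ring of six atoms, endo; at that of the 2-chlorophenyl member they form a ring of six atoms, endo. The bond to question is C9-C1, at the exchanged carbon, alongside C2-O6. How do these two stand against each other in the 2-chlorophenyl member? At the transition state of the 2-chlorophenyl member, C9-C1 and C2-O6 are about equally far along. How evenly do the bonds change in each member? The synchronicity at the transition state of the 2-chlorophenyl member, 0.97, is larger than that at the transition state of the acetoxymethyl member, 0.84. A sceptic then asks what stays put between the two saddle points. The two members are about the same in the mean share of their change in bond order that the two forming bonds have made, the charge on C9, the charge on C2 and the charge on C1, all at the transition state. And where on the path do they lie? The transition state is central in both members.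

O6 stands one bond from the exchanged carbon and takes up a new bond. What charge does it carry? The charge on O6 at the transition state of the acetoxymethyl member, -0.48 e, is more negative than that at the transition state of the 2-chlorophenyl member, -0.45 e.

Then the end of the path: where does each step finish relative to its separated molecules? The reaction energy in electronic energy between the separate, relaxed molecules of the two sides at ωB97M-V/def2-TZVP//B3LYP-D3(BJ)/def2-SVP in the gas phase for the 2-chlorophenyl member, -0.2 kcal/mol, is higher than that for the acetoxymethyl member, -2.9 kcal/mol.

And the barrier at the level that supplied the geometries? The barrier in electronic energy above the separated molecules at B3LYP-D3(BJ)/def2-SVP in the gas phase for the 2-chlorophenyl member, 21.2 kcal/mol, is higher than that for the acetoxymethyl member, 17.9 kcal/mol.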